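`C/[CH:9]=[NH+:4]/[O-:8].C#[CH:2]`

Notes to self on this saddle point. Five reacting atoms make up the ring at the transition state: C9, N4, O8, C2 and H2, with H2 standing between C2 and C9. The step as drawn is `C/[CH:9]=[NH+:4]/[O-:8].C#[CH:2]>>C#[C:2][O:8][NH:4][CH2:9]C`.

Reading the left side: `C/[CH:9]=[NH+:4]/[O-:8]` has a double bond between C9 and N4, a positive formal charge on N4 and a negative formal charge on O8. C9 carries the methyl group. The partner `C#[CH:2]` is a carbon-carbon triple bond with a hydrogen on each end, and H2 is the one on C2. The right side, `C#CONCC`, carries no formal charges, and its triple bond is still there.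

Reading across: C2-H2 breaks, C9-H2 forms, O8-C2 forms, and C9-N4 drops to a single bond. That makes two new bonds and one broken bond in this step. H2 ends up on C9, and C2 ends up on O8.

Open points: how high is this saddle point at the level of its own geometry, what does the dispersion term contribute, and what do the other levels give?

The saddle point and the minima on both sides were optimised at B3LYP-D3(BJ)/def2-SVP, and every other level here is a single point on those structures. Unless something else is named, an energy here is an electronic energy at B3LYP-D3(BJ)/def2-SVP in the gas phase, and a barrier is counted from the separated molecules. For the step, the calculation finds a barrier of 36.2 kcal/mol in electronic energy above the separated molecules at B3LYP-D3(BJ)/def2-SVP in the gas phase.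

Taking the dispersion term away leaves a barrier of 39.4 kcal/mol in electronic energy above the separated molecules at B3LYP/def2-SVP//B3LYP-D3(BJ)/def2-SVP in the gas phase. At B3LYP-D3(BJ)/def2-SVP, in electronic energy, the D3(BJ) dispersion term lowers the barrier, counted from the separated molecules, by 3.2 kcal/mol.

Now the other two levels, one at a time. What does M06-2X/def2-TZVP give? The step comes out with a barrier of 45.0 kcal/mol in electronic energy above the separated molecules at M06-2X/def2-TZVP//B3LYP-D3(BJ)/def2-SVP in the gas phase. Set against B3LYP-D3(BJ)/def2-SVP, M06-2X/def2-TZVP//B3LYP-D3(BJ)/def2-SVP raises the barrier, counted from the separated molecules, by 8.8 kcal/mol, both in electronic energy in the gas phase.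

And ωB97M-V/def2-TZVP? Here the same step has a barrier of 46.5 kcal/mol in electronic energy above the separated molecules at ωB97M-V/def2-TZVP//B3LYP-D3(BJ)/def2-SVP in the gas phase. Set against B3LYP-D3(BJ)/def2-SVP, ωB97M-V/def2-TZVP//B3LYP-D3(BJ)/def2-SVP raises the barrier, counted from the separated molecules, by 10.2 kcal/mol, both in electronic energy in the gas phase.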